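`CC(C)(C)[C@@H:4]1[C:7](C)=[CH:6][O:2]1>>CC(C)(C)/[CH:4]=[C:7](\C)[CH:6]=[O:2]`

`CC(C)(C)O[C@@H:4]1[C:7](C)=[CH:6][O:2]1>>CC(C)(C)O/[CH:4]=[C:7](\C)[CH:6]=[O:2]`

Taken from left to right as drawn, the one reaction is a four-electron ring opening of a 2H-oxete and so is the other.

One group is all that separates the two structures: the tert-butyl member carries a tert-butyl group on C4, and the tert-butoxy member carries a tert-butoxy group there, bonded to C4 through the oxygen of that group. On the left-hand side of each reaction stands a four-membered ring of O2, C4, C7 and C6, with a double bond between C6 and C7 and a methyl group on C7. C4 is the ring carbon that holds the changed group, and single bonds join it to O2 and C7. On the right-hand side of each reaction the ring is gone and an open chain stands in its place: an unsaturated aldehyde, with O2 as the carbonyl oxygen on C6. The drawn changes are the same for both members. O2-C4 breaks. C7-C4 rises to a double bond, and so does O2-C6. C6-C7 drops to a single bond. The changed group sits directly on C4, an atom whose bonds change, on both sides of each reaction: on the left on the ring carbon next to O2, on the right at the end of the chain, on the carbon double-bonded to C7.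

A reaction energy is, for both members, the difference between the reactant and the product, each at its lowest located minimum, left-hand side subtracted from right-hand side; the four reaction energies are computed at B3LYP-D3(BJ)/def2-SVP for the gas phase; the four numbers rest on the structures optimised at B3LYP-D3(BJ)/def2-SVP, on which the harmonic frequencies are computed at the same level; which member has the lower, that is the more negative, reaction energy is said only for differences above 1.0 kcal/mol; each free energy is that of ideal gases at 1 atm and 298.15 K.

The tert-butyl member's reaction energy in electronic energy amounts to -21.5 kcal/mol, the tert-butoxy member's to -31.7 kcal/mol; the two differ by 10.2 kcal/mol, with the tert-butoxy member the lower.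

In free energy the tert-butyl member shows a reaction energy of -23.2 kcal/mol, the tert-butoxy member one of -33.5 kcal/mol; the two differ by 10.3 kcal/mol, with the tert-butoxy member the lower.

Run the tert-butoxy member's reaction forwards and the tert-butyl member's backwards, on paper: the energy of that exchange is the tert-butoxy member's reaction energy less the tert-butyl member's.

The step from electronic energy to free energy changes the reaction energy of the tert-butyl member by -1.7 kcal/mol and that of the tert-butoxy member by -1.8 kcal/mol; that takes the difference from -10.2 kcal/mol to -10.3 kcal/mol: a change of 0.1 kcal/mol.

In this class, where 368 pairs of 264 reactions are counted, one reaction energy shifts by 1.4 kcal/mol and a pair's difference by 0.4 kcal/mol (median sizes); in eight pairs out of ten the difference changes by 0.7 kcal/mol at most; 303 pairs can be ranked in electronic energy, and in free energy the ranking is unchanged in 290, reversed in none and lost, as too close, in 13; this pair is part of that count.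

For a pair of the class that was not counted, the difference in electronic energy is kept as the estimate in free energy, with 0.7 kcal/mol either way covering eight cases out of ten; the ranking is kept in 290 of 303 ranked pairs; the 0.4 kcal/mol of a difference compares with 1.4 kcal/mol for a reaction energy on its own: at least double; the accuracy of the harmonic treatment is not what these counts test.

This pair's own difference changes by 0.1 kcal/mol between the two settings, within the rule's 0.7 kcal/mol; the tert-butoxy member stays the lower member, in electronic energy and in free energy.

How often such an estimate holds was counted on some computed cases of the class; for further cases it may hold less often.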